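In `C[C:4]1(C(F)(F)F)[O:9][O:5]1`, C4 carries a methyl group and a trifluoromethyl group, and it is bonded to both oxygens, O9 and O5, which are bonded to each other. This partner holds a three-membered ring. In `Cc1ccc[n:8]c1`, N8 is the ring nitrogen, with one ring carbon between it and the carbon that bears a methyl group. The reaction as drawn is `Cc1ccc[n:8]c1.C[C:4]1(C(F)(F)F)[O:9][O:5]1>>Cc1ccc[n+:8]([O-:9])c1.C[C:4](C(F)(F)F)=[O:5]`. As drawn, from left to right, this step is an oxidation of a pyridine at nitrogen to its N-oxide by a dioxirane.

Reading the two sides against each other, N8-O9 forms, while O9-O5 and O9-C4 break. O5-C4 rises to a double bond, which gives a ketone with the methyl and trifluoromethyl groups on C4. Both breaking bonds leave from O9, so O9 passes from the ring to N8, where it bears a formal negative charge and N8 a formal positive one.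

From these structures the forecaster reasoned that the lone pair on N8 would attack O9 along the axis of O9-O5. It reasoned that O9-O5 would have to be broken for N8 to bond to O9, and that this bond would stretch first. The forecaster expected O9-C4 to release only once O9 had become attached to N8. The forecaster pictured a path with one saddle and two stages. The collapse to the ketone would be the second stage. The forecaster argued that a large driving force should bring the transition state early. The forecaster thought the trifluoromethyl group on C4 would make O9 a better electrophile. The forecaster concluded that a strongly downhill transfer of this kind should have a low barrier.

Following the path from the reactant end needs two conventions. The level is B3LYP-D3(BJ)/def2-SVP in the gas phase, the energies are given in electronic energy and a barrier is counted from the complex of the two partners, unless something else is named. Bond orders are Wiberg bond orders in the IAO basis. For the atoms around O9, once 3% of the stretch of the path in which the bonds change lies behind, the electronic energy at B3LYP-D3(BJ)/def2-SVP in the gas phase has come to 3.9 kcal/mol above the complex of the two partners; N8-O9 measures 2.25 Å (bond order 0.10), O9-O5 measures 1.57 Å (0.86), O9-C4 measures 1.37 Å (0.95).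

Where does the transition state lie? The transition state comes at 43% of the stretch of the path in which the bonds change. The blind forecast that the transition state would be early holds: early or late is judged here by the bond orders: on average the three forming and breaking bonds have come 34% of their way at the transition state (early under 40%, late over 60%), which makes it early; the place on the way, in per cent of the stretch, is a second measure.

How high is the barrier? The step faces a barrier that comes to 17.6 kcal/mol above the complex of the two partners, in electronic energy at ωB97M-V/def2-TZVP//B3LYP-D3(BJ)/def2-SVP in the gas phase. Alongside it stands a barrier that comes to 8.5 kcal/mol above the complex of the two partners, in electronic energy at B3LYP-D3(BJ)/def2-SVP in the gas phase. The blind forecast of 9.0 kcal/mol for the barrier in electronic energy above the complex of the two partners at B3LYP-D3(BJ)/def2-SVP in the gas phase came out 0.5 kcal/mol too high, which counts as a hit.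

Do the bonds change together or one after the other? Along the path O9-O5 changes before O9-C4. O9-O5 is half changed at 40% of the stretch of the path in which the bonds change, and O9-C4 is half changed at 68% of that stretch. The blind forecast that O9-O5 would change before N8-O9 along the path stays open: the calculation does not settle it. On the shape of the path, the forecast that the path would run in two stages does not hold: along the path the bonds change in one stage.

Back at O9 and its neighbours, once 75% of the stretch of the path in which the bonds change lies behind, the electronic energy at B3LYP-D3(BJ)/def2-SVP in the gas phase has come to 11.9 kcal/mol below the complex of the two partners; N8-O9 measures 1.42 Å (bond order 1.03), O9-O5 measures 2.25 Å (0.12), O9-C4 measures 1.72 Å (0.40). The path goes on beyond the point at 75% of that stretch: the energy there is still 27.7 kcal/mol above the minimum at the product end of the path. For the step as a whole, the calculation gives a reaction energy that comes to -39.6 kcal/mol between the minima at the two ends of the path, in electronic energy at B3LYP-D3(BJ)/def2-SVP in the gas phase.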